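`C/[C:5](=[CH:4]/[C-:8]=[NH2+])[N:1](C)[CH3:2]`

Two bonds carry the step: C2-C8 forms and C2-N1 breaks. In the reactant `C/[C:5](=[CH:4]/[C-:8]=[NH2+])[N:1](C)[CH3:2]` the methyl carbon C2 is one of two methyl groups on the amine nitrogen N1. N1 is attached to C5, C5 is drawn with a double bond to C4, and C4 is joined to C8, the carbon that bears the formal negative charge beside the positively charged nitrogen end. In the product `C[C:5](/[CH:4]=[C:8](/N)[CH3:2])=[N:1]\C` the methyl group stands on C8, N1 keeps a single methyl group, and the drawn formal charges are gone. The chain between the two ends is redrawn in the same step: C5-N1 rises to a double bond, C5-C4 drops to a single bond, and C8-C4 rises to a double bond, while the bond from C8 to its own nitrogen drops to a single bond. The methyl group thus passes from one end of the chain N1, C5, C4, C8 to the other, and at the saddle point the reacting atoms form a ring of five atoms, C2 closing it between N1 and C8.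

The saddle point and the minima on both sides were optimised at B3LYP-D3(BJ)/def2-SVP in the gas phase; every other level is a single point on those geometries. How high is the barrier for this methyl migration, and by how much does the number differ when the level is changed? As a convention, energies are given in electronic energy at B3LYP-D3(BJ)/def2-SVP in the gas phase, unless something else is named, and a barrier is counted from the minimum at the reactant end of the path.

The dispersion term comes before the change of level: at B3LYP-D3(BJ)/def2-SVP, in electronic energy, the D3(BJ) dispersion term moves the barrier, counted from the minimum at the reactant end of the path, by 0.3 kcal/mol, which counts as about the same. For the other level, in electronic energy in the gas phase, the change from B3LYP-D3(BJ)/def2-SVP to ωB97M-V/def2-TZVP//B3LYP-D3(BJ)/def2-SVP raises the barrier, counted from the minimum at the reactant end of the path, by 4.1 kcal/mol.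

The barriers themselves stand in that order of levels: with the saddle point and the minima on both sides kept as optimised at B3LYP-D3(BJ)/def2-SVP, the barrier in electronic energy above the minimum at the reactant end of the path in the gas phase comes to 51.0 kcal/mol at B3LYP-D3(BJ)/def2-SVP, 51.3 kcal/mol at B3LYP/def2-SVP and 55.0 kcal/mol at ωB97M-V/def2-TZVP.

What does the step release between its two end points? The geometry's own level yields a reaction energy in electronic energy between the minima at the two ends of the path at B3LYP-D3(BJ)/def2-SVP in the gas phase that comes to -38.2 kcal/mol. The single points with the dispersion term left out give a reaction energy in electronic energy between the minima at the two ends of the path at B3LYP/def2-SVP//B3LYP-D3(BJ)/def2-SVP in the gas phase that comes to -38.3 kcal/mol. The remaining set of single points has a reaction energy in electronic energy between the minima at the two ends of the path at ωB97M-V/def2-TZVP//B3LYP-D3(BJ)/def2-SVP in the gas phase that comes to -39.5 kcal/mol.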